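`C[c:1]1[n:7][n:9][n:5](-c2ccco2)[n:2]1`

Read the drawing first. C1 carries a methyl group, N5 carries a furan ring through one of its carbons, and N2, N7 and N9 carry no group at all. The ring is five-membered, and N7 and N9 are neighbours in it. Here is the step as drawn: `C[c:1]1[n:7][n:9][n:5](-c2ccco2)[n:2]1>>C[C:1]#[N+:2][N-:5]c1ccco1.[N:7]#[N:9]`. As drawn, from left to right, this step is a loss of dinitrogen from a 2,5-disubstituted tetrazole to a nitrile imine. C1-N7 and N5-N9 break, and N7 and N9 leave as dinitrogen.

What should this cost? The forecaster reasoned that giving up the special stabilisation of the tetrazole ring would be the main cost of reaching the saddle point. The methyl group on C1 should give slight help to the positive character in the nitrile imine. It thought that the furan ring on N5 should spread out the negative charge there and ease the product-like saddle point. The forecaster judged that an electron-rich furan would give limited help. The forecaster argued that the triple bond of dinitrogen should pay back much of the cost of the ring and of the unstable nitrile imine. The forecaster concluded that the whole step would still cost energy.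

Time for energies. The level is ωB97M-V/def2-TZVP//B3LYP-D3(BJ)/def2-SVP in the gas phase and the energies are given in electronic energy, unless something else is named; a barrier is counted from the reactant at its lowest located minimum. The calculation gives a barrier in electronic energy above the reactant at its lowest located minimum at ωB97M-V/def2-TZVP//B3LYP-D3(BJ)/def2-SVP in the gas phase that comes to 41.4 kcal/mol. The blind forecast of 39.0 kcal/mol for the barrier in electronic energy above the reactant at its lowest located minimum at ωB97M-V/def2-TZVP//B3LYP-D3(BJ)/def2-SVP in the gas phase was 2.4 kcal/mol too low.

Now the same structures at other levels. Keeping the structures of the saddle point and of the minima on both sides as B3LYP-D3(BJ)/def2-SVP gave them, the barrier in electronic energy above the reactant at its lowest located minimum in the gas phase is 33.3 kcal/mol at B3LYP-D3(BJ)/def2-SVP, 44.3 kcal/mol at ωB97X-D/def2-SVP, 41.5 kcal/mol at ωB97X-D/def2-TZVP and 41.4 kcal/mol at ωB97M-V/def2-TZVP. Counted as shifts, the first hybrid step reads like this: in electronic energy in the gas phase, the change from B3LYP-D3(BJ)/def2-SVP to ωB97X-D/def2-SVP//B3LYP-D3(BJ)/def2-SVP raises the barrier, counted from the reactant at its lowest located minimum, by 10.9 kcal/mol. Then the basis changes too: in electronic energy in the gas phase, the change from B3LYP-D3(BJ)/def2-SVP to ωB97X-D/def2-TZVP//B3LYP-D3(BJ)/def2-SVP raises the barrier, counted from the reactant at its lowest located minimum, by 8.1 kcal/mol.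

Continuum solvent comes last. Going from the gas phase to a conductor-like polarizable continuum model of acetonitrile at B3LYP-D3(BJ)/def2-SVP, in electronic energy, raises the barrier, counted from the reactant at its lowest located minimum, by 1.6 kcal/mol. Beside it, going from the gas phase to the SMD (solvation model based on density) continuum model of acetonitrile at B3LYP-D3(BJ)/def2-SVP, in electronic energy, raises the barrier, counted from the reactant at its lowest located minimum, by 2.2 kcal/mol. Turning to the other solvent, going from the gas phase to a conductor-like polarizable continuum model of toluene at B3LYP-D3(BJ)/def2-SVP, in electronic energy, moves the barrier, counted from the reactant at its lowest located minimum, by 0.9 kcal/mol, which counts as about the same. Finally, going from the gas phase to the SMD (solvation model based on density) continuum model of toluene at B3LYP-D3(BJ)/def2-SVP, in electronic energy, raises the barrier, counted from the reactant at its lowest located minimum, by 1.5 kcal/mol.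

Now to where the step leads. The path ends at a reaction energy of 14.7 kcal/mol in electronic energy between the minima at the two ends of the path at ωB97M-V/def2-TZVP//B3LYP-D3(BJ)/def2-SVP in the gas phase. Its ends also carry a reaction energy of 12.4 kcal/mol in electronic energy between the minima at the two ends of the path at B3LYP-D3(BJ)/def2-SVP in the gas phase. The separated products come to a reaction energy of 17.0 kcal/mol in electronic energy between the separate, relaxed molecules of the two sides at ωB97M-V/def2-TZVP//B3LYP-D3(BJ)/def2-SVP in the gas phase. On the energy of the whole step, the blind forecast of 9.0 kcal/mol for the reaction energy in electronic energy between the separate, relaxed molecules of the two sides at ωB97M-V/def2-TZVP//B3LYP-D3(BJ)/def2-SVP in the gas phase was 8.0 kcal/mol too low.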